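Start with what the forecaster could see, and what it could not. It had the structures, the bonds that change, the level, the medium and the question in front of it. It had no number from the calculation, and for the next few minutes neither do you. Here is the drawing it worked from: `O=[C:4]([N:2]=[N+:3]=[N-:9])[c:7]1ccccc1C1CCC1>>[N:9]#[N:3].O=[C:4]=[N:2][c:7]1ccccc1C1CCC1`. As drawn, from left to right, this step is a Curtius rearrangement.

What can you read off that line? C4 is the carbonyl carbon. It carries the oxygen, the azide chain through N2, and the benzene ring through C7. In the chain, N2 is joined to N3 and N3 to N9, with the formal plus charge on N3 and the formal minus charge on N9. The benzene ring has six carbons and carries a cyclobutyl group, a ring of four carbons. That group sits on the ring carbon next to C7. Now look at the right-hand side. N3 and N9 have left as dinitrogen, and C4 stands between the oxygen and N2. Three bonds form or break as drawn: C7-N2 forms, C7-C4 breaks and N2-N3 breaks. C4-N2 rises to a double bond, and N3-N9 to a triple bond.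

What did the forecaster make of this? The forecaster pictured one concerted step, with dinitrogen departing as the aryl group migrated from C4 to N2. It reasoned that the loss of dinitrogen should be strongly driving, but that the migrating group would have to reorganise as the azide bent. The forecaster argued that an aryl group should migrate well because its ring could bridge the carbon and the nitrogen. The forecaster thought the cyclobutyl group might twist the ring out of conjugation and ease migration a little. From these points the forecaster inferred a figure for the barrier. At the transition state, N2-N3 should be strongly stretched, while C7-N2 should still be long. The forecaster concluded that incomplete migration and a strongly exothermic reaction would make the transition state early.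

Now turn to the calculation. Barriers are counted from the minimum at the reactant end of the path; unless something else is named they are given in electronic energy, in the gas phase, at ωB97M-V/def2-TZVP//B3LYP-D3(BJ)/def2-SVP. Take the two ends of the path to begin with: the calculation has a -58.0 kcal/mol reaction energy in electronic energy between the minima at the two ends of the path at ωB97M-V/def2-TZVP//B3LYP-D3(BJ)/def2-SVP in the gas phase. And how high is the climb between them? On the geometries optimised at B3LYP-D3(BJ)/def2-SVP, the saddle point's and those of the minima on both sides, the barrier in electronic energy above the minimum at the reactant end of the path in the gas phase comes to 36.8 kcal/mol at B3LYP-D3(BJ)/def2-SVP, 31.8 kcal/mol at B3LYP-D3(BJ)/6-31G(d), 35.4 kcal/mol at PBE0-D3(BJ)/def2-TZVP, 32.3 kcal/mol at ωB97X-D/def2-TZVP and 27.7 kcal/mol at ωB97M-V/def2-TZVP. The blind forecast of 27.5 kcal/mol for the barrier in electronic energy above the minimum at the reactant end of the path at ωB97M-V/def2-TZVP//B3LYP-D3(BJ)/def2-SVP in the gas phase was 0.2 kcal/mol too low, which counts as a hit.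

Next, the geometry, and you can take the new bond to begin. The path finishes with a C7-N2 distance of 1.39 Å at the product end of the path, against a C7-N2 distance of 2.13 Å at the transition state. The forecast of 2.15 Å for C7-N2 was 0.02 Å too long, which counts as a hit.

What about the bond inside the azide chain? The path opens with an N2-N3 distance of 1.23 Å at the reactant end of the path, against an N2-N3 distance of 1.76 Å at the transition state. The forecast of 1.75 Å for N2-N3 was 0.01 Å too short, which counts as a hit.

The third bond, between C7 and C4, goes with a C7-C4 distance of 1.49 Å at the reactant end of the path, against a C7-C4 distance of 1.55 Å at the transition state.

How far has each bond come by that point? Bond orders are Wiberg bond orders in the IAO basis and charges are IAO charges, at B3LYP-D3(BJ)/def2-SVP. The saddle point carries a C7-N2 bond order of 0.18 at the transition state, a C7-C4 bond order of 0.81 and an N2-N3 bond order of 0.52. Beside these stand a C4-N2 bond order of 1.40 and an N3-N9 bond order of 2.85. Turn those into progress and you get this: C7-N2 stands at 16% of its change in bond order; C7-C4 stands at 22% of its change in bond order; N2-N3 stands at 65% of its change in bond order. On average the three forming and breaking bonds stand at 34% of their change in bond order. And the sequence? Along the path the bonds change in one stage. Along the path C7-N2 lags behind N2-N3, and along the path N2-N3 changes before C7-C4. What kind of transition state does that make? The blind forecast that the transition state would be early holds: this is an early transition state.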